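How far along its path does the saddle point of this step lie, and where does that place the step among the others of its class?

The ring of atoms in which the bonds change is read from the labelled reaction: `c1coc(/[CH:8]=[CH:9]/[CH2:2][O:6][C:5]#[N:1])c1>>c1coc([C@H:8]([N:1]=[C:5]=[O:6])[CH:9]=[CH2:2])c1`. The step drawn here, read from left to right, is a [3,3]-sigmatropic rearrangement of an allylic cyanate or thiocyanate to an isocyanate or isothiocyanate. The reactant `N#COC/C=C/c1ccco1` is the allylic cyanate, and the product `C=C[C@@H](N=C=O)c1ccco1` is the allylic isocyanate.

Six atoms make up the ring at the saddle point, taken in turn as N1, C5, O6, C2, C9 and C8. In the reactant, five links of this chain are already drawn as bonds: N1-C5, C5-O6, O6-C2, C2-C9 and C9-C8. The sixth link, between N1 and C8, is still open there.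

One bond forms and one breaks. N1-C8 forms, and O6-C2 breaks. The four other bonds of the ring only change their order. N1-C5 drops from a triple to a double bond, and C5-O6 rises to a double bond. C9-C8 drops to a single bond, and C2-C9 rises to a double bond. The oxygen and the nitrogen thus trade places as the atom that ties the carbon of the functional group to the allyl chain, and that chain is attached at its opposite end in the product.

What do the reacting atoms bear? C5 carries nothing beyond N1 and O6. In the reactant, C2 is a methylene group between O6 and C9. C9 bears one hydrogen. C8 bears one hydrogen and a furan ring, joined through the ring carbon next to the ring oxygen. That furan is a five-membered ring of four carbons and one oxygen, and its atoms keep all their bonds across the step. The double bond between C8 and C9 is drawn trans, with the furan ring on C8 and the methylene group on C9.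

In the product, C2 is the methylene end of a vinyl group, and C9 still bears its one hydrogen. C8 now has four single bonds, to its hydrogen, the furan ring, N1 and C9. It is a stereocentre, drawn with one defined configuration, and the isocyanate group stands on it through N1.

At B3LYP-D3(BJ)/def2-SVP in the gas phase: electronic energies, counted from the minimum at the reactant end of the path; a bond's progress is the share made of its change in Wiberg bond order between the path's two ends. This step's barrier is 12.1 kcal/mol and its reaction energy -22.0 kcal/mol. The saddle point in numbers: N1-C8 2.58 Å (bond order 0.13) and O6-C2 2.12 Å (bond order 0.28). At the saddle point the two forming and breaking bonds have come 40% of their way on the mean; its class, 162 steps computed alike, has a median of 38%, with eight of ten from 34% to 41%: this step lies at the upper edge of that span, within a point of its end. Up to a reaction energy of -29.8 kcal/mol, their median, these steps make up the more downhill half, with saddle points at a median of 36%; the other half at 40%: in this class the bonds have come less far at the saddle points of the more downhill steps; this step is of the less downhill half. Beside two other classes computed alike, from the most downhill on, each with its median reaction energy and the median of how far the bonds have come at its saddle points: 1,461 steps of the kind a 1,3-dipolar cycloaddition of a nitrile oxide to an alkene: -34.6 kcal/mol, 26%; this step's own class, 162 steps: -29.8 kcal/mol, 38%; 74 steps of the kind a loss of dinitrogen from a 2,5-disubstituted tetrazole to a nitrile imine: +20.4 kcal/mol, 68%. Within 4 points of the median of this step's class: there lie eight of ten or more of its steps, and so much a next step of the class has to allow for; less far the more downhill that next step is. At the more reliable ωB97M-V/def2-TZVP the median reaction energy for the 1,3-dipolar cycloaddition of a nitrile oxide to an alkene would be about -45 kcal/mol in place of -34.6 kcal/mol.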